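Which ring of atoms carries the change? In `C[C:7](=[C:8](O)O)[CH:9](N)[CH2:1][CH3:5]>>C/[C:7]([CH:8](O)O)=[CH:9]\N.[CH2:5]=[CH2:1]`, the reacting atoms at the saddle point form a ring of six: H5, C8, C7, C9, C1 and C5.

The bonds that change in this step: a carbon-hydrogen bond forms, a carbon-carbon bond breaks, a carbon-hydrogen bond breaks, two carbon-carbon single bonds become double bonds and a carbon-carbon double bond becomes a single bond; the members of its class, steps that start from one molecule, drawn from two public data sets and recomputed here, share this pattern.

In the steps of one class the same bonds change and the same ones share an atom; the members have at most 10 non-hydrogen atoms.

What sits at these atoms in the reactant? The reactant is an open-chain molecule. C8 bears two hydroxyl groups and stands in a double bond to C7. C7 also bears a methyl group and is joined by a single bond to C9. C9 bears an amino group and one hydrogen, and it is bonded to C1, the methylene carbon of an ethyl group. C5 is the methyl carbon of that ethyl group, and H5 is one of its three hydrogens.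

Which bonds change between these atoms? C5-H5 breaks and C8-H5 forms. C9-C1 breaks, and the reactant parts into two molecules. C1-C5 rises to a double bond, C9-C7 rises to a double bond, and C8-C7 drops to a single bond.

What is new in the products? One product is ethene, `[CH2:5]=[CH2:1]`, made of C1 and C5, each of which now bears two hydrogens. The other is `C/[C:7](=[CH:9]\N)[CH:8](O)O`, where C8 now bears the former H5 beside its two hydroxyl groups, and C9 carries its amino group on a carbon of the new double bond.

One level throughout, B3LYP-D3(BJ)/def2-SVP, geometries and harmonic frequencies included; 298.15 K, an ideal gas at 1 atm; in this class one molecule passes through the saddle point; each barrier is taken from the minimum at the reactant end of the path.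

A free energy of activation holds more than the electronic barrier: the changes in zero-point energy and thermal enthalpy, and the entropy change times minus the temperature.

This step has an electronic barrier of 59.9 kcal/mol; in free energy it stands at 55.8 kcal/mol: a correction of -4.1 kcal/mol.

Over 41 counted steps of the class: a median correction of -3.9 kcal/mol, -5.4 kcal/mol to -2.7 kcal/mol for four in five; this step's correction lies inside that range.

An estimate for a further step of the class: its electronic barrier with 3.9 kcal/mol taken off, give or take 1.5 kcal/mol; at least four counted steps in five bear that out.

What the median correction gives here, 56.0 kcal/mol, misses the computed 55.8 kcal/mol by 0.2 kcal/mol: inside the margin. With the geometries unchanged, a better level, ωB97M-V/def2-TZVP, gives this step an electronic barrier of 67.1 kcal/mol.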